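`CCC(=O)C(C)(C)[C:8]#[CH:4].C[S:5][OH:6]`

Question: how large is the barrier of this step at each level of a given set, and what does leaving the geometry's own level do to it?

C4 is the terminal alkyne carbon and carries its own hydrogen. C8 is the inner alkyne carbon, bonded to a quaternary carbon that bears two methyl groups and the carbonyl group of an ethyl ketone. In the partner, S5 carries a methyl group and O6, and O6 carries H6. The reaction as drawn is `CCC(=O)C(C)(C)[C:8]#[CH:4].C[S:5][OH:6]>>CCC(=O)C(C)(C)/[CH:8]=[CH:4]/[S@:5](C)=[O:6]`. Two bonds form, C8-H6 and C4-S5, and one breaks, O6-H6, while C8-C4 is drawn triple on the left and double on the right, and S5-O6 goes from single to double. The step drawn here, read from left to right, is a syn addition of a sulfenic acid to an alkyne over five centres, giving the vinyl sulfoxide.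

The saddle point and the minima on both sides were optimised at B3LYP-D3(BJ)/def2-SVP in the gas phase, and every other level is a single point on those geometries. What does each of those levels do to the barrier of this saddle point? And what reaction energy does each level give?

What follows is electronic energy at B3LYP-D3(BJ)/def2-SVP in the gas phase wherever nothing else is named, with each barrier counted from the separated molecules. Take the dispersion term as the opening item: at B3LYP-D3(BJ)/def2-SVP, in electronic energy, the D3(BJ) dispersion term lowers the barrier, counted from the separated molecules, by 6.9 kcal/mol. A second basis set comes next. Set against B3LYP-D3(BJ)/def2-SVP, B3LYP-D3(BJ)/6-31G(d)//B3LYP-D3(BJ)/def2-SVP moves the barrier, counted from the separated molecules, by 0.7 kcal/mol, which counts as about the same, both in electronic energy in the gas phase. Two levels built on other functionals remain, taken one after the other. Set against B3LYP-D3(BJ)/def2-SVP, M06-2X/6-31G(d)//B3LYP-D3(BJ)/def2-SVP raises the barrier, counted from the separated molecules, by 6.2 kcal/mol, both in electronic energy in the gas phase. Set against B3LYP-D3(BJ)/def2-SVP, PBE0-D3(BJ)/def2-TZVP//B3LYP-D3(BJ)/def2-SVP moves the barrier, counted from the separated molecules, by 0.8 kcal/mol, which counts as about the same, both in electronic energy in the gas phase.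

How high is the barrier itself? Beginning with the geometry's own level and keeping that order of levels, on the geometries optimised at B3LYP-D3(BJ)/def2-SVP, the saddle point's and those of the minima on both sides, the barrier in electronic energy above the separated molecules in the gas phase comes to 8.6 kcal/mol at B3LYP-D3(BJ)/def2-SVP, 15.5 kcal/mol at B3LYP/def2-SVP, 9.3 kcal/mol at B3LYP-D3(BJ)/6-31G(d), 14.8 kcal/mol at M06-2X/6-31G(d) and 7.8 kcal/mol at PBE0-D3(BJ)/def2-TZVP.

The reaction energies are the last question, and they are taken in the same order. For the geometry's own level, the calculation has a -25.5 kcal/mol reaction energy at B3LYP-D3(BJ)/def2-SVP in the gas phase, in electronic energy, between the separate, relaxed molecules of the two sides. Next stands a -19.1 kcal/mol reaction energy at B3LYP/def2-SVP//B3LYP-D3(BJ)/def2-SVP in the gas phase, in electronic energy, between the separate, relaxed molecules of the two sides. The second basis set brings a -30.2 kcal/mol reaction energy at B3LYP-D3(BJ)/6-31G(d)//B3LYP-D3(BJ)/def2-SVP in the gas phase, in electronic energy, between the separate, relaxed molecules of the two sides. The two levels with other functionals close the series with a -25.0 kcal/mol reaction energy at M06-2X/6-31G(d)//B3LYP-D3(BJ)/def2-SVP in the gas phase, in electronic energy, between the separate, relaxed molecules of the two sides and a -37.1 kcal/mol reaction energy at PBE0-D3(BJ)/def2-TZVP//B3LYP-D3(BJ)/def2-SVP in the gas phase, in electronic energy, between the separate, relaxed molecules of the two sides. Outside that comparison, ωB97M-V/def2-TZVP, which benchmarks usually find more accurate, gives this step a barrier of 15.4 kcal/mol and a reaction energy of -30.4 kcal/mol on the same geometries.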